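`O=[S:4]1(=O)[CH2:6][CH:5]=[CH:10][CH:1]=[C:7](c2ccco2)[CH2:8]1`

C6-S4 and C8-S4 are the bonds to name in `O=[S:4]1(=O)[CH2:6][CH:5]=[CH:10][CH:1]=[C:7](c2ccco2)[CH2:8]1>>O=[S:4]=O.c1coc([C:7](/[CH:1]=[CH:10]\[CH:5]=[CH2:6])=[CH2:8])c1`: both are lost on the right-hand side, and no new bond joins atoms that stand apart on the left.

The step drawn here, read from left to right, is a cheletropic loss of sulfur dioxide from a 2,7-dihydrothiepine 1,1-dioxide to a hexa-1,3,5-triene whose middle double bond is cis along the chain.

What is the molecule on the left? `O=[S:4]1(=O)[CH2:6][CH:5]=[CH:10][CH:1]=[C:7](c2ccco2)[CH2:8]1` is a ring of seven atoms, one sulfur and six carbons. S4 bears two oxygens, each drawn with a double bond, and is bonded to the methylene carbons C6 and C8. C6 is attached to C5, and C8 to C7. C7 carries a furan ring, joined through the ring carbon next to the furan oxygen. C5-C10 and C1-C7 are the double bonds drawn in the seven-membered ring, with the single bond C10-C1 between them.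

What stands on the right? `O=[S:4]=O` is sulfur dioxide: S4 with its two oxygens and with no bond to carbon. `[CH2:6]=[CH:5]/[CH:10]=[CH:1]\[C:7](=[CH2:8])c1ccco1` is an open chain of six carbons, running C6, C5, C10, C1, C7, C8.

Where do the double bonds of that chain lie? C6-C5, C10-C1 and C7-C8 each rise to a double bond, while C5-C10 and C1-C7 each drop to a single bond. C6 and C8 stand at the two ends of the chain, each bonded to one carbon only.

Each reaction energy is taken between the separate, relaxed molecules of the two sides; the energies are electronic, in the gas phase; both levels are run on one set of geometries, from B3LYP-D3(BJ)/def2-SVP. From B3LYP-D3(BJ)/def2-SVP to ωB97M-V/def2-TZVP this step's reaction energy goes from 17.0 kcal/mol to 23.0 kcal/mol; that is a shift of +6.0 kcal/mol. In this class, with 137 steps counted, shifts run from +5.3 kcal/mol to +8.6 kcal/mol in eight cases of ten, with a median of +7.2 kcal/mol; this step is among those counted and lies inside that span. For a further step in this class, add 7.2 kcal/mol to its reaction energy at B3LYP-D3(BJ)/def2-SVP to estimate the one at ωB97M-V/def2-TZVP, usually to within 1.9 kcal/mol, that span's farthest reach from its median; what the margin covers is the shift's spread among the counted steps, not the error of either level. Applied to this step, the rule turns 17.0 kcal/mol into 24.2 kcal/mol (plus 7.2 kcal/mol), against 23.0 kcal/mol at ωB97M-V/def2-TZVP, 1.2 kcal/mol away, inside the margin.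

How often such an estimate holds was counted on some computed cases of the class; for further cases it may hold less often.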